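Begin at the reactant end of the path and trust only what is drawn. Two molecules stand there, the azide `N#Cc1ccc(N=[N+]=[N-])cc1` and the alkene `C/C=C/CC#N`, and the reaction as drawn runs `N#Cc1ccc([N:6]=[N+:3]=[N-:7])cc1.C/[CH:4]=[CH:9]/CC#N>>C[C@H:4]1[N:7]=[N:3][N:6](c2ccc(C#N)cc2)[C@@H:9]1CC#N`. As drawn, from left to right, this step is a 1,3-dipolar cycloaddition of an azide to an alkene.

Check the labels one by one. The azide chain runs N6, N3, N7: N6 carries the benzene ring with its cyano group, N3 in the middle bears a formal positive charge, and N7 at the open end bears a formal negative charge. In the alkene, C4 carries the methyl group and C9 the cyanomethyl group, and the two carbons share the double bond. Now the right-hand side. N6 is bonded to C9 there, N7 to C4, and the drawn product holds a ring of five atoms: C4, N7, N3, N6 and C9. No formal charge remains in it. Two bonds form, N6-C9 and N7-C4. C9-C4 drops to a single bond. N6-N3 drops to a single bond. N3-N7 is drawn double on both sides of the arrow, and the drawing alone tells nothing more about it.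

A drawing carries no energies, though, and a sceptic wants a yardstick. Here the level is B3LYP-D3(BJ)/def2-SVP in the gas phase, energies are told in electronic energy and a barrier is measured from the complex of the two partners, save where something else is named. By bond order is meant the Wiberg bond order in the IAO basis.

Take the two pairs that must meet, N6 with C9 and N7 with C4: where do they stand near the start of the stretch, and at what energy? At 2% of the stretch of the path in which the bonds change, the electronic energy at B3LYP-D3(BJ)/def2-SVP in the gas phase is 11.3 kcal/mol above the complex of the two partners, with N6-C9 at 2.54 Å (bond order 0.05), N7-C4 at 2.56 Å (0.06).

Where, then, does the transition state lie? The transition state lies at 44% of the stretch of the path in which the bonds change. And how high is it? The calculation gives a barrier that comes to 21.2 kcal/mol in electronic energy above the complex of the two partners at B3LYP-D3(BJ)/def2-SVP in the gas phase. Beside it stands a barrier that comes to 26.2 kcal/mol in electronic energy above the complex of the two partners at ωB97M-V/def2-TZVP//B3LYP-D3(BJ)/def2-SVP in the gas phase.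

How far have the forming bonds come at that point? At the transition state the two forming bonds stand, on average, at 36% of their change in bond order; under 40% counts as early and over 60% as late, so it is early; the per cent of the stretch measures something else, the place on the way. The path has a single stage.

Then N6-C9 and N7-C4 once more: how short are these two contacts at a point beyond the saddle? At 77% of the stretch of the path in which the bonds change, the electronic energy at B3LYP-D3(BJ)/def2-SVP in the gas phase is 7.9 kcal/mol above the complex of the two partners, with N6-C9 at 1.86 Å (bond order 0.69), N7-C4 at 1.70 Å (0.81).

At 77% of that stretch the path is not yet at its end: the energy there lies 27.5 kcal/mol above the minimum at the product end of the path. For the step as a whole there is a reaction energy of -19.6 kcal/mol in electronic energy between the minima at the two ends of the path at B3LYP-D3(BJ)/def2-SVP in the gas phase.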